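`N#CC[C:9](CC#N)=[S+:1][O-:2].C[C:6]#[C:8]C(F)F`

Two cyanomethyl groups sit on C9 of `N#CC[C:9](CC#N)=[S+:1][O-:2]`, each a methylene carbon carrying a cyano group, and C9 is doubly bonded to S1. S1 carries O2 and the formal positive charge, while O2 carries the formal negative charge. In `C[C:6]#[C:8]C(F)F` a triple bond joins C6 and C8; C6 bears a methyl group and C8 a difluoromethyl group, whose carbon holds one hydrogen and two fluorines. The reaction as drawn is `N#CC[C:9](CC#N)=[S+:1][O-:2].C[C:6]#[C:8]C(F)F>>C[C:6]1=[C:8](C(F)F)[C:9](CC#N)(CC#N)[S:1][O:2]1`. The step drawn here, read from left to right, is a 1,3-dipolar cycloaddition of a sulfine (a thiocarbonyl oxide) to an alkyne. The three-atom unit of the sulfine runs C9, S1, O2, with C9 and O2 as its ends, and the alkyne supplies the two-atom unit C6 and C8. Two bonds form. C9-C8 joins the carbon with the cyanomethyl groups to the carbon with the difluoromethyl group, and O2-C6 joins the oxygen to the carbon with the methyl group. C9-S1 drops to a single bond. C8-C6, a triple bond in the alkyne, stands as a double bond in the product `C[C:6]1=[C:8](C(F)F)[C:9](CC#N)(CC#N)[S:1][O:2]1`, a molecule with a new five-membered ring and with formal charges on neither S1 nor O2. In this ring C9 is a saturated carbon bearing S1, C8 and the two cyanomethyl groups. C8 now bears C9 as well as its difluoromethyl group, and C6 bears O2 as well as its methyl group. The geometries come from B3LYP-D3(BJ)/def2-SVP; the barriers, electronic energies in the gas phase, count from the complex of the two partners. The barrier of this step: 23.3 kcal/mol at B3LYP/def2-SVP; 20.2 kcal/mol at B3LYP-D3(BJ)/def2-SVP; the move, -3.1 kcal/mol. Its class, 50 steps computed alike, has a median of -2.9 kcal/mol for that change, with eight of ten from -4.0 kcal/mol to -1.4 kcal/mol: this step lies inside that span. What to allow for on a next step of this class computed alike: 1.5 kcal/mol around the barrier at B3LYP/def2-SVP with the class's median added, as in eight of ten or more of these steps. Taken as it is, this step's barrier at B3LYP/def2-SVP misses the one at B3LYP-D3(BJ)/def2-SVP by 3.1 kcal/mol; with the median added the sum reads 20.4 kcal/mol and misses by 0.2 kcal/mol: within the allowance. The 50 steps counted include this step.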